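`CC[C+]([CH:6]=[CH2:8])[C:9](CC)=[CH2:3]`

The cationic carbon of the open form carries an ethyl group and two unsaturated arms. One arm ends in the methylene carbon C8, which is joined to C6, and C6 bears just a hydrogen. The other arm ends in the methylene carbon C3, which is joined to C9, and C9 bears a second ethyl group. The reaction as drawn is `CC[C+]([CH:6]=[CH2:8])[C:9](CC)=[CH2:3]>>CCC1=[C:9](CC)[CH2:3][CH2:8][CH+:6]1`. The step drawn here, read from left to right, is a 4 pi electrocyclic ring closure of a pentadienyl cation.

The C8-C3 bond forms between the two methylene ends. C8-C6 drops to a single bond. C9-C3 drops to a single bond. The drawn product is a five-membered ring with an ethyl group on each carbon of its double bond. The formal positive charge now stands on C6.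

How high is the saddle point between these two structures? How does that height change from one kind of energy to the next? From which minimum is it counted, and where does the step end? What follows is electronic energy at ωB97M-V/def2-TZVP on geometries from B3LYP-D3(BJ)/def2-SVP in the gas phase wherever nothing else is named, with each barrier counted from the reactant at its lowest located minimum. The calculation places the saddle point at a barrier in electronic energy above the reactant at its lowest located minimum at ωB97M-V/def2-TZVP//B3LYP-D3(BJ)/def2-SVP in the gas phase that comes to 4.6 kcal/mol.

Zero-point energy is the vibrational energy that a molecule retains even in its lowest vibrational state. With this term included, the step has a barrier in electronic energy with zero-point energy above the reactant at its lowest located minimum at ωB97M-V/def2-TZVP//B3LYP-D3(BJ)/def2-SVP in the gas phase that comes to 4.2 kcal/mol. The next kind of energy gives a barrier in enthalpy above the reactant at its lowest located minimum at ωB97M-V/def2-TZVP//B3LYP-D3(BJ)/def2-SVP in the gas phase that comes to 3.8 kcal/mol. At the geometry level, going from electronic energy to enthalpy at B3LYP-D3(BJ)/def2-SVP in the gas phase moves the barrier, counted from the reactant at its lowest located minimum, by 0.8 kcal/mol, which counts as about the same.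

Free energy comes next, and the harmonic treatment yields a barrier in free energy (harmonic, 1 atm) above the reactant at its lowest located minimum at ωB97M-V/def2-TZVP//B3LYP-D3(BJ)/def2-SVP in the gas phase that comes to 4.6 kcal/mol. Its counterpart in the other standard state is a barrier in free energy (harmonic, 1 M) above the reactant at its lowest located minimum at ωB97M-V/def2-TZVP//B3LYP-D3(BJ)/def2-SVP in the gas phase that comes to 4.6 kcal/mol. A separate treatment of the low modes yields a barrier in free energy (low modes after Grimme, 1 atm) above the reactant at its lowest located minimum at ωB97M-V/def2-TZVP//B3LYP-D3(BJ)/def2-SVP in the gas phase that comes to 4.6 kcal/mol. In the other standard state, that treatment yields a barrier in free energy (low modes after Grimme, 1 M) above the reactant at its lowest located minimum at ωB97M-V/def2-TZVP//B3LYP-D3(BJ)/def2-SVP in the gas phase that comes to 4.6 kcal/mol.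

What of the starting point? The path has a minimum of its own at the reactant end, and a count from there gives a barrier in electronic energy above the minimum at the reactant end of the path at ωB97M-V/def2-TZVP//B3LYP-D3(BJ)/def2-SVP in the gas phase that comes to 4.6 kcal/mol.

Where does the step lead? The step has a reaction energy of -31.3 kcal/mol in electronic energy between the minima at the two ends of the path at ωB97M-V/def2-TZVP//B3LYP-D3(BJ)/def2-SVP in the gas phase. The geometry level gives a reaction energy of -28.9 kcal/mol in electronic energy between the minima at the two ends of the path at B3LYP-D3(BJ)/def2-SVP in the gas phase.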